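Let us start with what sits where on the board. The chain `CC(C)[N-:7]/[N+:9](C)=[N:4]/C` carries an isopropyl group on N7, a methyl group on N9 and a methyl group on N4. N7 bears the formal negative charge and N9 the formal positive charge. Its partner `C[C:6]#[CH:5]` has a methyl group on C6 and a hydrogen on C5. We write the whole step as `CC(C)[N-:7]/[N+:9](C)=[N:4]/C.C[C:6]#[CH:5]>>CC(C)[N:7]1[N:9](C)[N:4](C)[C:6](C)=[CH:5]1`.

As drawn, from left to right, this step is a 1,3-dipolar cycloaddition of an azimine to an alkyne.

We see two new bonds in the product, N4-C6 and N7-C5, and the product is a ring of five atoms. In that ring we draw N4-N9 as a single bond and C6-C5 as a double bond.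

Now we ask how hard this should be. The forecaster reasoned that the nitrogen chain would be soft and polarizable, with a high-lying occupied orbital. The forecaster expected a decent electronic match with propyne. It reasoned that a bent chain with these substituents should pay something at the transition state.

Next we ask what the overall change should be worth. The forecaster reasoned that trading one nitrogen-nitrogen double bond and one carbon-carbon pi bond for two new carbon-nitrogen bonds should be strongly downhill. The forecaster expected the quenched charge separation to add to that gain. It expected three adjacent nitrogens with their lone pairs forced close to take back part of it.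

For the energies we turn to now, unless something else is named, an energy here is an electronic energy at ωB97M-V/def2-TZVP on geometries from B3LYP-D3(BJ)/def2-SVP in the gas phase and a barrier is counted from the separated molecules. The calculation places the saddle point at an 18.6 kcal/mol barrier above the separated molecules, in electronic energy at ωB97M-V/def2-TZVP//B3LYP-D3(BJ)/def2-SVP in the gas phase. Concerning the climb, the blind forecast of 15.0 kcal/mol for the barrier in electronic energy above the separated molecules at ωB97M-V/def2-TZVP//B3LYP-D3(BJ)/def2-SVP in the gas phase proved 3.6 kcal/mol too low.

We take the kinds of energy one at a time from here. Zero-point energy is the vibrational energy that a molecule keeps even in its lowest state, and the bare electronic energy leaves it out. With that term included we stand at a 20.0 kcal/mol barrier above the separated molecules, in electronic energy with zero-point energy at ωB97M-V/def2-TZVP//B3LYP-D3(BJ)/def2-SVP in the gas phase. The next rung brings a 19.2 kcal/mol barrier above the separated molecules, in enthalpy at ωB97M-V/def2-TZVP//B3LYP-D3(BJ)/def2-SVP in the gas phase. Then we reach a 31.9 kcal/mol barrier above the separated molecules, in free energy (harmonic, 1 atm) at ωB97M-V/def2-TZVP//B3LYP-D3(BJ)/def2-SVP in the gas phase. Our treatment of the low modes comes next, with a 32.1 kcal/mol barrier above the separated molecules, in free energy (low modes after Grimme, 1 atm) at ωB97M-V/def2-TZVP//B3LYP-D3(BJ)/def2-SVP in the gas phase. For the standard state we write down a 30.0 kcal/mol barrier above the separated molecules, in free energy (harmonic, 1 M) at ωB97M-V/def2-TZVP//B3LYP-D3(BJ)/def2-SVP in the gas phase and a 30.2 kcal/mol barrier above the separated molecules, in free energy (low modes after Grimme, 1 M) at ωB97M-V/def2-TZVP//B3LYP-D3(BJ)/def2-SVP in the gas phase.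

Where does the step lead? The path shows a -43.4 kcal/mol reaction energy between the minima at the two ends of the path, in electronic energy at ωB97M-V/def2-TZVP//B3LYP-D3(BJ)/def2-SVP in the gas phase. The geometry calculation has a -41.9 kcal/mol reaction energy between the minima at the two ends of the path, in electronic energy at B3LYP-D3(BJ)/def2-SVP in the gas phase. The step delivers a -54.3 kcal/mol reaction energy between the separate, relaxed molecules of the two sides, in electronic energy at ωB97M-V/def2-TZVP//B3LYP-D3(BJ)/def2-SVP in the gas phase. The blind forecast of -36.0 kcal/mol for the reaction energy in electronic energy between the separate, relaxed molecules of the two sides at ωB97M-V/def2-TZVP//B3LYP-D3(BJ)/def2-SVP in the gas phase proved 18.3 kcal/mol too high.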